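Look at this reaction with me, and start with the groups on its reacting atoms: `O=C/[CH:2]=[CH:1]/Cl.FC(F)(F)[C:7](=[O:5])[O:9][OH:8]>>O=C[C@H:2]1[C@H:1](Cl)[O:8]1.FC(F)(F)[C:7]([OH:5])=[O:9]`. The step drawn here, read from left to right, is an epoxidation of an alkene by a peracid (the Prilezhaev reaction).

What do you see at the alkene? You have `O=C/[CH:2]=[CH:1]/Cl`, and its double bond runs between C2 and C1. C2 carries one hydrogen and the aldehyde group, whose carbon is bonded directly to C2. C1 carries one hydrogen and a chlorine atom. Each alkene carbon therefore bears one substituent beside its hydrogen, and the two substituents differ.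

Now take the other molecule, `[O:5]=[C:7]([O:9][OH:8])C(F)(F)F`. A trifluoromethyl group sits on C7, and C7 has a double bond to O5 and a single bond to O9. O9 is joined to O8, and O8 bears H8.

Which atom goes to the alkene? It is O8, the terminal oxygen of the peroxide link. C2-O8 and C1-O8 are its two new bonds. O8-O9 breaks, and so does O8-H8. Where does H8 go? It goes to O5, the carbonyl oxygen of the same molecule, and H8-O5 is a new bond.

What happens at the carbon of the acid? C7-O5 drops to a single bond, and C7-O9 rises to a double bond. In the alkene part, C2-C1 drops to a single bond.

What comes out? You get `O=C[C@@H:2]1[O:8][C@H:1]1Cl`, with a new three-membered ring of C1, C2 and O8, where C1 bears the chlorine and C2 the aldehyde group. Beside it stands `O=C(O)C(F)(F)F`, trifluoroacetic acid.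

Electronic energies in the gas phase, barriers from the separated molecules; both levels on geometries from B3LYP-D3(BJ)/def2-SVP. From B3LYP-D3(BJ)/def2-SVP to B3LYP-D3(BJ)/def2-TZVP this step's barrier goes from 14.7 kcal/mol to 17.0 kcal/mol: by +2.3 kcal/mol. In its class, 149 steps computed alike, the same change comes to +1.9 kcal/mol in the median and to between +0.8 kcal/mol and +3.1 kcal/mol in eight of ten: this step lies inside that span. Add the class's median to a barrier at B3LYP-D3(BJ)/def2-SVP: in eight of ten or more of these steps the sum lay within 1.2 kcal/mol of the barrier at B3LYP-D3(BJ)/def2-TZVP; on a next step of the class allow for as much. This step's own sum, 16.6 kcal/mol, misses its barrier at B3LYP-D3(BJ)/def2-TZVP by 0.4 kcal/mol: within the allowance.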